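Which bonds have to be made and broken in `COc1cccc(-c2ccc[c:7]([C:3](=O)[N:4]=[N+:5]=[N-:8])c2)c1>>COc1cccc(-c2ccc[c:7]([N:4]=[C:3]=O)c2)c1.[N:5]#[N:8]`, and what stands at each reacting atom?

C7-N4 has to form, while C7-C3 and N4-N5 have to break. As drawn, from left to right, this step is a Curtius rearrangement.

On the left stands one molecule, `COc1cccc(-c2ccc[c:7]([C:3](=O)[N:4]=[N+:5]=[N-:8])c2)c1`. It consists of two six-membered aromatic rings joined by a single carbon-carbon bond. One ring carries a methoxy group meta to that link. The other ring carries the reacting group at C7, also meta to the link. C7 is a ring carbon with no hydrogen on it, and its substituent on this side is the carbonyl carbon C3. C3 has a double bond to its oxygen and a single bond to N4. N4 is the nitrogen of the azide group attached to C3, and it has a double bond to N5. N5 bears a formal positive charge and has a double bond to N8, which bears a formal negative charge.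

On the right stand two molecules. The first, `COc1cccc(-c2ccc[c:7]([N:4]=[C:3]=O)c2)c1`, is an aryl isocyanate, and in it N4 is attached directly to the ring at C7. N4 has C7 as one neighbour and C3 as the other. C3-N4 rises to a double bond, and C3 now stands between N4 and the oxygen, with a double bond to each. The second, `[N:5]#[N:8]`, is a nitrogen molecule made up of N5 and N8, with no formal charge on either atom. N5-N8 is drawn double in the azide and triple in this molecule.

Electronic energies in the gas phase are used throughout; reaction energies are differences between the separate, relaxed molecules of the two sides; both levels are run on one set of geometries, from B3LYP-D3(BJ)/def2-SVP.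

At B3LYP-D3(BJ)/def2-SVP this step's reaction energy is -43.7 kcal/mol; at ωB97M-V/def2-TZVP it is -52.8 kcal/mol, a shift of -9.1 kcal/mol.

Among the 224 steps counted for this class, shifts run from -9.6 kcal/mol to -8.6 kcal/mol in eight cases of ten, with a median of -9.1 kcal/mol; this step is among those counted and lies inside that span.

As to a further step of the class, the estimate of the reaction energy at ωB97M-V/def2-TZVP is the value at B3LYP-D3(BJ)/def2-SVP less 9.1 kcal/mol; the margin is 0.5 kcal/mol, as far as that span reaches from the median; that margin is on the change of level alone.

On this step -43.7 kcal/mol less 9.1 kcal/mol gives -52.8 kcal/mol, which is the value computed at ωB97M-V/def2-TZVP to the tenth.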